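Let us put the step on the board just as a newcomer meets it: `COC(=O)[C@:6]12[C@@H](C)[C@H](OC)[C@H:5]([CH:1]=[CH:7]1)[O:8][C:3]2=O>>COC(=O)[C:6]1=[CH:7][CH:1]=[CH:5][C@@H](OC)[C@@H]1C.O=[C:3]=[O:8]`. The forecaster thought first that carbon dioxide would be an excellent fragment to lose. It reasoned that the diene left behind would be conjugated with the ester and that the step would be strongly driven. The step drawn here, read from left to right, is a retro-Diels-Alder loss of carbon dioxide from the bicyclic adduct of a 2-pyrone and an alkene.

Let us read the drawing before going on. The reactant has a six-membered carbon ring, and a lactone bridge of two atoms, O8 and C3, spans C5 and C6. The ring holds one double bond, C7-C1. C6 carries the ester group, the ring carbon beside it carries a methyl group, and the ring carbon beside C5 carries a methoxy group. C6-C3 and C5-O8 break. O8-C3 rises to a double bond in the carbon dioxide. In the ring, C6-C7 and C1-C5 each rise to a double bond, and C7-C1 drops to a single bond.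

The forecaster judged that breaking two single bonds in one step would still have its price in energy. It thought that the two bonds would go out of step. It reasoned that C5-O8 would be the more polarized bond and that the neighbouring double bond would delocalize positive charge developing at C5. The forecaster argued that breaking C6-C3 first would place cationic character on a carbonyl carbon, and that this would be unfavourable. The ester on C6 should stabilize negative charge there only once the oxygen end had moved. The forecaster pictured C5-O8 clearly more stretched at the transition state than C6-C3. The forecaster reasoned that an exothermic step with both bonds stretched but unbroken would have a transition state midway along the path, a central one.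

Now we turn to the calculation, and we start with the energies. Energies are given in electronic energy at ωB97M-V/def2-TZVP//B3LYP-D3(BJ)/def2-SVP in the gas phase, unless something else is named, and a barrier is counted from the reactant at its lowest located minimum. What does the whole step release? The two sides are separated by a reaction energy in electronic energy between the separate, relaxed molecules of the two sides at ωB97M-V/def2-TZVP//B3LYP-D3(BJ)/def2-SVP in the gas phase that comes to -6.7 kcal/mol. And how high is the climb on the way there? On the geometries optimised at B3LYP-D3(BJ)/def2-SVP, the saddle point's and those of the minima on both sides, the barrier in electronic energy above the reactant at its lowest located minimum in the gas phase comes to 29.6 kcal/mol at B3LYP-D3(BJ)/def2-SVP, 28.9 kcal/mol at B3LYP-D3(BJ)/6-31G(d), 33.8 kcal/mol at PBE0-D3(BJ)/def2-TZVP, 35.6 kcal/mol at ωB97X-D/def2-TZVP and 37.1 kcal/mol at ωB97M-V/def2-TZVP. The blind forecast of 32.0 kcal/mol for the barrier in electronic energy above the reactant at its lowest located minimum at ωB97M-V/def2-TZVP//B3LYP-D3(BJ)/def2-SVP in the gas phase came out 5.1 kcal/mol too low.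

Let us go to the saddle point itself and look at its geometry. On the carbon-carbon side, the optimised structures have C6-C3 at 1.54 Å at the reactant end of the path and C6-C3 at 1.82 Å at the transition state. The forecast of 2.05 Å for C6-C3 came out 0.23 Å too long. Across the ring, on the carbon-oxygen side, we read C5-O8 at 1.45 Å at the reactant end of the path and C5-O8 at 2.13 Å at the transition state. The forecast of 2.20 Å for C5-O8 came out 0.07 Å too long, which counts as a hit.

What motion carries the molecule over the saddle? We find a single imaginary frequency of 524i cm-1, and of the stretching of the two breaking bonds in the imaginary mode, C6-C3 makes up 64%. The path runs in one stage.

To say how far each bond has come, we need one definition on the board: by bond order is meant the Wiberg bond order in the IAO basis, by charge the IAO charge, at B3LYP-D3(BJ)/def2-SVP. The saddle point has a C6-C3 bond order of 0.56 at the transition state and a C5-O8 bond order of 0.29. Around the ring we write down a C6-C7 bond order of 1.23, a C1-C5 bond order of 1.41 and a C7-C1 bond order of 1.47. On the oxygen that leaves with the carbon dioxide, the calculation has a charge of -0.33 e on O8 at the reactant end of the path and a charge of -0.43 e on O8 at the transition state.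

Let us turn the bond orders into progress along the path. C6-C3 has made 39% of its change in bond order, and C5-O8 has made 68% of its change in bond order. At the transition state, C5-O8 is further along than C6-C3. The two breaking bonds have made 54% of their change in bond order on average at the transition state. The blind forecast that the transition state would be central holds: the transition state is central.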